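In the reaction `CO[C:10]1=[CH:1][C@@H:8]2[C:6](=O)[O:7][C@H:4]1[C:9](c1ccccc1)=[CH:3]2>>O=[C:6]=[O:7].CO[c:10]1[cH:4][c:9](-c2ccccc2)[cH:3][cH:8][cH:1]1`, the atoms that lose a bond are C8, C6, C4 and O7, and the groups around them can be read off the drawing. C8 bears one hydrogen and is joined to C1 and C3. C4 bears one hydrogen and is joined to C10, which carries a methoxy group, and to C9, which carries a phenyl group. C6 is a carbonyl carbon, and O7 links it to C4 as the ring oxygen of a lactone.

The step drawn here, read from left to right, is a retro-Diels-Alder loss of carbon dioxide from the bicyclic adduct of a 2-pyrone and an alkyne.

What is the molecule on the left? C8 and C4 are its two bridgeheads, and three bridges of two atoms each span them: C1 and C10 with a double bond between them, C3 and C9 with another, and C6 and O7 as the lactone bridge.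

What stands on the right? There are two molecules. One is carbon dioxide, `O=[C:6]=[O:7]`, made up of C6, O7 and the former carbonyl oxygen. The other is `CO[c:10]1[cH:1][cH:8][cH:3][c:9](-c2ccccc2)[cH:4]1`, a benzene ring built from the six carbons C8, C1, C10, C4, C9 and C3, with C4 as the ring carbon between the two substituted positions.

Which bonds are gone? C8-C6 breaks and C4-O7 breaks, and these two were the links between the lactone bridge and the carbon ring.

Which bonds are new? No pair of atoms that stands apart on the left is joined on the right. C6-O7 rises to a double bond. C8-C3, C8-C1, C9-C4 and C4-C10 gain double-bond character in the benzene ring, and C3-C9 and C1-C10, drawn double on the left, become bonds of that same ring.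

The energies are electronic, in the gas phase; one set of geometries, optimised at B3LYP-D3(BJ)/def2-SVP, serves both levels; reaction energies are differences between the separate, relaxed molecules of the two sides.

From B3LYP/def2-SVP to B3LYP-D3(BJ)/def2-SVP this step's reaction energy goes from -50.4 kcal/mol to -45.1 kcal/mol: the reaction energy shifts by +5.3 kcal/mol.

Among the 367 steps counted for this class, the median shift is +5.7 kcal/mol, with eight of ten between +5.4 kcal/mol and +6.4 kcal/mol; this step, one of those counted, lies under that span.

With a further step of this class in hand, the reaction energy at B3LYP-D3(BJ)/def2-SVP is estimated as the one at B3LYP/def2-SVP plus 5.7 kcal/mol, with a margin of 0.7 kcal/mol (how far that span reaches from its median); it is the shift's spread that the margin measures: how near either level comes to the true value is another matter.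

For this step the rule yields -50.4 kcal/mol plus 5.7 kcal/mol, that is -44.7 kcal/mol; the calculation at B3LYP-D3(BJ)/def2-SVP has -45.1 kcal/mol, a gap of 0.4 kcal/mol, inside the margin; a step beyond the span's end nearer the median can still lie inside the margin, which is the span's longer side.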